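Take the bonds first, and read them off `CCC(=O)C1(C)CC[C:6](=[O+:9][O-:7])CC1>>CCC(=O)[C@]1(C)CC[C@:6]2(CC1)[O:9][O:7]2`. C6-O7 forms, a new bond, and C6-O9 drops to a single bond. No bond has to break. On the left, O9 carries the positive formal charge and O7 the negative one; on the right, both charges are gone. The product holds a three-membered ring of one carbon and two oxygen atoms. The six-membered carbon ring, with its methyl and propanoyl groups, keeps all its connections from left to right. As drawn, from left to right, this step is a closure of a carbonyl oxide to a dioxirane.

Now, what do you want to know? How high is the barrier to this closure? And when somebody quotes "the barrier", which number do they mean? Does it move with the kind of energy, with the level of theory, with a solvent model? You need a convention before you can answer any of this. For what comes next, the level is ωB97M-V/def2-TZVP//B3LYP-D3(BJ)/def2-SVP in the gas phase, the energies are given in electronic energy and a barrier is counted from the reactant at its lowest located minimum, unless something else is named.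

What does the bare electronic energy say? The calculation finds a 19.3 kcal/mol barrier in electronic energy above the reactant at its lowest located minimum at ωB97M-V/def2-TZVP//B3LYP-D3(BJ)/def2-SVP in the gas phase. Next in line stands an 18.4 kcal/mol barrier in electronic energy with zero-point energy above the reactant at its lowest located minimum at ωB97M-V/def2-TZVP//B3LYP-D3(BJ)/def2-SVP in the gas phase. The enthalpy of activation is the enthalpy of the transition state minus the enthalpy of the reactant. For this closure, you get an 18.2 kcal/mol barrier in enthalpy above the reactant at its lowest located minimum at ωB97M-V/def2-TZVP//B3LYP-D3(BJ)/def2-SVP in the gas phase. On the level of the geometry itself, going from electronic energy to enthalpy at B3LYP-D3(BJ)/def2-SVP in the gas phase lowers the barrier, counted from the reactant at its lowest located minimum, by 1.1 kcal/mol.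

And free energy? The harmonic treatment yields an 18.9 kcal/mol barrier in free energy (harmonic, 1 atm) above the reactant at its lowest located minimum at ωB97M-V/def2-TZVP//B3LYP-D3(BJ)/def2-SVP in the gas phase. Change the standard state and you meet an 18.9 kcal/mol barrier in free energy (harmonic, 1 M) above the reactant at its lowest located minimum at ωB97M-V/def2-TZVP//B3LYP-D3(BJ)/def2-SVP in the gas phase. The treatment of the low modes brings in an 18.7 kcal/mol barrier in free energy (low modes after Grimme, 1 atm) above the reactant at its lowest located minimum at ωB97M-V/def2-TZVP//B3LYP-D3(BJ)/def2-SVP in the gas phase. Its partner at the other standard state is an 18.7 kcal/mol barrier in free energy (low modes after Grimme, 1 M) above the reactant at its lowest located minimum at ωB97M-V/def2-TZVP//B3LYP-D3(BJ)/def2-SVP in the gas phase.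

What happens when you keep the structures and change the method? Level after level on the same structures (the saddle point and the minima on both sides, from B3LYP-D3(BJ)/def2-SVP), the barrier in electronic energy above the reactant at its lowest located minimum in the gas phase reads 21.9 kcal/mol at B3LYP-D3(BJ)/def2-SVP, 20.6 kcal/mol at B3LYP-D3(BJ)/6-31G(d), 20.8 kcal/mol at B3LYP-D3(BJ)/def2-TZVP, 21.9 kcal/mol at PBE0-D3(BJ)/def2-TZVP and 19.3 kcal/mol at ωB97M-V/def2-TZVP. Now set two of these against the level of the geometry. First, in electronic energy in the gas phase, the change from B3LYP-D3(BJ)/def2-SVP to B3LYP-D3(BJ)/6-31G(d)//B3LYP-D3(BJ)/def2-SVP lowers the barrier, counted from the reactant at its lowest located minimum, by 1.3 kcal/mol. Then, in electronic energy in the gas phase, the change from B3LYP-D3(BJ)/def2-SVP to PBE0-D3(BJ)/def2-TZVP//B3LYP-D3(BJ)/def2-SVP moves the barrier, counted from the reactant at its lowest located minimum, by 0.0 kcal/mol: the two values count as about the same.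

What about a continuum solvent? Going from the gas phase to a conductor-like polarizable continuum model of acetonitrile at B3LYP-D3(BJ)/def2-SVP, in electronic energy, moves the barrier, counted from the reactant at its lowest located minimum, by 0.3 kcal/mol: the two values count as about the same. Likewise, going from the gas phase to the SMD (solvation model based on density) continuum model of acetonitrile at B3LYP-D3(BJ)/def2-SVP, in electronic energy, moves the barrier, counted from the reactant at its lowest located minimum, by 0.1 kcal/mol: the two values count as about the same. Then, going from the gas phase to a conductor-like polarizable continuum model of toluene at B3LYP-D3(BJ)/def2-SVP, in electronic energy, moves the barrier, counted from the reactant at its lowest located minimum, by 0.1 kcal/mol: the two values count as about the same. Finally, going from the gas phase to the SMD (solvation model based on density) continuum model of toluene at B3LYP-D3(BJ)/def2-SVP, in electronic energy, moves the barrier, counted from the reactant at its lowest located minimum, by 0.0 kcal/mol: the two values count as about the same.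

Where does the step lead? The closure has a reaction energy that comes to -20.6 kcal/mol in electronic energy between the minima at the two ends of the path at B3LYP-D3(BJ)/def2-SVP in the gas phase. The closure shows a reaction energy that comes to -25.3 kcal/mol in electronic energy between the minima at the two ends of the path at ωB97M-V/def2-TZVP//B3LYP-D3(BJ)/def2-SVP in the gas phase.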